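`C[SiH:1](C)[CH2:6][C:5](c1ccc([N+](=O)[O-])cc1)=[O:9]`

Start with the bonds to be made and broken, Si1-O9 and Si1-C6, and with the reaction as drawn: `C[SiH:1](C)[CH2:6][C:5](c1ccc([N+](=O)[O-])cc1)=[O:9]>>C[SiH:1](C)[O:9][C:5](c1ccc([N+](=O)[O-])cc1)=[CH2:6]`. The step drawn here, read from left to right, is a 1,3-shift of a silyl group from carbon to oxygen.

A synthetic chemist looks at the left-hand molecule, `C[SiH:1](C)[CH2:6][C:5](=[O:9])c1ccc([N+](=O)[O-])cc1`, and sees an aryl ketone with a silicon group on the carbon next to the carbonyl. C5 is the carbonyl carbon. It carries O9 as its double-bonded oxygen, a benzene ring and the methylene carbon C6. The benzene ring has a nitro group para to C5. C6 carries two hydrogens and is joined to Si1. Si1 is a dimethylsilyl silicon: two methyl groups, one hydrogen, and C6 as its fourth partner. O9 has C5 as its only partner on this side.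

The right-hand molecule, `[CH2:6]=[C:5]([O:9][SiH:1](C)C)c1ccc([N+](=O)[O-])cc1`, is a silyl enol ether and an isomer of the ketone, with the same atoms in a new arrangement. Si1-O9 is the new bond, and it puts the dimethylsilyl group on oxygen. Si1-C6 breaks, and C6 has no silicon on this side. C5-O9 drops to a single bond, which leaves O9 as a bridging oxygen between Si1 and C5. C6-C5 rises to a double bond, and C6 becomes a methylene end carrying its two hydrogens. C5 is now an alkene carbon, bearing the oxygen and the aryl ring on the one end of that double bond.

The geometries come from B3LYP-D3(BJ)/def2-SVP and stay the same at both levels; the comparison is of electronic energies in the gas phase; a reaction energy is the difference between the reactant and the product, each at its lowest located minimum. From B3LYP/def2-SVP to B3LYP-D3(BJ)/def2-SVP this step's reaction energy goes from -9.3 kcal/mol to -8.1 kcal/mol; that is a shift of +1.2 kcal/mol. For this class (203 counted steps), the shift has its median at +1.4 kcal/mol; +0.2 kcal/mol to +2.8 kcal/mol holds eight of ten; this step, one of those counted, lies inside that span. With a further step of this class in hand, the class's rule gives its reaction energy at B3LYP-D3(BJ)/def2-SVP as the one at B3LYP/def2-SVP plus 1.4 kcal/mol; the margin is 1.4 kcal/mol, as far as that span reaches from the median; the margin is on the shift between the two levels alone, not on how accurate either level is. For this step the rule yields -9.3 kcal/mol plus 1.4 kcal/mol, that is -7.9 kcal/mol; the calculation at B3LYP-D3(BJ)/def2-SVP has -8.1 kcal/mol; the difference, 0.2 kcal/mol, is inside the margin.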